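On the metal first, before anything moves. `CN(CCC(=O)c1ccccc1)CC[C:5](c1ccccc1)=[O:2].[RuH:6]<-1<-2<-3<-4<-5<-6(<-[cH]7[c]5(C)[cH]4[cH]3[c]2([cH]17)C(C)C)[N](S(=O)(C)=O)CC[NH2:3]6>>CN(CCC(=O)c1ccccc1)CC[C@@H:5](c1ccccc1)[OH:2].[Ru:6]1<-2<-3<-4<-5<-6(<-[cH]7[cH]6[c]5([cH]4[cH]2[c]37C(C)C)C)[N](CC[NH:3]1)S(=O)(C)=O`. The ligands of Ru6 at the start include cymene and a mesylated ethylenediamine. Ru6 also carries the hydride H6, and N3, the amine end of the diamine chelate, carries H3 along with a second hydrogen. The sulfonylated nitrogen at the other end of the chelate is bonded to Ru6 as well. A neural network potential named OrbMol v2 provided both geometries and energies. The partner is a ketone: C5 bears O2, a phenyl ring and a chain that runs through a tertiary amine to another phenyl ketone. What happens here is the reduction of a carbonyl group by a ruthenium hydride and the amine bound beside it. As drawn, C5-H6 and O2-H3 form, and Ru6-H6 and N3-H3 break. In the product, C5 is an alcohol carbon with a defined configuration, the other ketone stays as drawn, and N3 keeps its remaining hydrogen. At the start and at the end the two molecules lie together as a single complex.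

The drawing leaves some things open. Which way round does the ketone sit against the metal? Do hydride and proton travel together, or does the hydride go first? How far along is each hydrogen at the transition state?

Taking these in turn, the aromatic ring on C5 faces the ring ligand of Ru6, and the opposite arrangement was not computed. No bond lengths are given for the start and the end, as too few were checked. Now the geometry of the saddle point, starting with the hydride: Ru6-H6 reads 1.92 Å at the saddle, and C5-H6 reads 1.25 Å at the saddle. The angle Ru6-H6-C5 is 149° at the saddle. Then the proton: N3-H3 is 1.16 Å in the transition state, and at the saddle point O2-H3 measures 1.35 Å. The angle N3-H3-O2 is 167° in the transition structure. The remaining atoms of the core: O2-C5 is 1.32 Å in the transition state, and Ru6-N3 is 2.09 Å in the transition state. The hydride still bridges metal and carbon at the transition state, nearer to carbon, while the proton is on the move. A stop on the way, at an ion pair in which only the hydride has moved, is not ruled out by this method, and it would mean a second saddle point.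

On to the energies. OrbMol v2 approximates ωB97M-V/def2-TZVPD; a small network taught at that level on like steps corrected the electronic energies. Zero-point energy is left out of the electronic energies, and a hydrogen moves in this step. Values are gas-phase electronic energy, measured from the starting minimum. The step costs a climb of 19.6 kcal/mol to the saddle point. A single arrangement and conformer of the partners was followed, and a lower one is not ruled out. The end lies 6.6 kcal/mol above the start, which leaves a barrier of 13.0 kcal/mol for the way back.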